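`C[C@@H:2]1[CH:4]=[C:5](C2CC2)[O:1]1`

Student: How far apart are O1 and C2 at the saddle point of this ring opening, and how high is the barrier?

Tutor: Let us begin with the drawing, `C[C@@H:2]1[CH:4]=[C:5](C2CC2)[O:1]1>>C/[CH:2]=[CH:4]/[C:5](C1CC1)=[O:1]`. As drawn, from left to right, this step is a four-electron ring opening of a 2H-oxete. The reactant holds a ring of four atoms, three carbons and one oxygen. O1 is joined to C2 and to C5, and a double bond links C4 and C5. C2 carries a methyl group and C5 carries a cyclopropyl group, and both groups are still there in the product. In the product the four-atom ring is gone. O1-C2 breaks, O1-C5 rises to a double bond, C4-C2 rises to a double bond, and C5-C4 drops to a single bond. One bond breaks, none forms, and three change their order.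

Take the bond that breaks: how long is O1-C2 at the saddle point? The optimised structures have O1-C2 measuring 1.48 Å at the reactant end of the path and O1-C2 measuring 1.96 Å at the transition state. Charges are IAO charges and bond orders are Wiberg bond orders in the IAO basis, at B3LYP-D3(BJ)/def2-SVP. With that said, how far has each bond come there? O1-C2 has made 45% of its change in bond order at the transition state, with an O1-C2 bond order of 0.52. The three bonds that change order show an O1-C5 bond order of 1.33, a C4-C2 bond order of 1.24 and a C5-C4 bond order of 1.46.

Which end of the breaking bond takes up charge? The calculation places a charge of -0.39 e on O1 at the reactant end of the path beside a charge of -0.45 e on O1 at the transition state. C2 has a charge of 0.13 e on C2 at the reactant end of the path and a charge of 0.11 e on C2 at the transition state.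

And where between reactant and product does this point lie? The saddle point is central, and the path runs in one stage.

Next, the energy. What follows is free energy (harmonic, 1 atm) at ωB97M-V/def2-TZVP on geometries from B3LYP-D3(BJ)/def2-SVP in the gas phase wherever nothing else is named, with each barrier counted from the minimum at the reactant end of the path. Over this path the calculation gives a barrier of 22.7 kcal/mol in free energy (harmonic, 1 atm) above the minimum at the reactant end of the path at ωB97M-V/def2-TZVP//B3LYP-D3(BJ)/def2-SVP in the gas phase. What does a surrounding medium do to the climb? Going from the gas phase to a conductor-like polarizable continuum model of acetonitrile at B3LYP-D3(BJ)/def2-SVP, in electronic energy, lowers the barrier, counted from the reactant at its lowest located minimum, by 2.0 kcal/mol. And where does the step end, once the ring is open? The path ends with a -25.9 kcal/mol reaction energy in free energy (harmonic, 1 atm) between the minima at the two ends of the path at ωB97M-V/def2-TZVP//B3LYP-D3(BJ)/def2-SVP in the gas phase.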